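Three bonds are at stake in `CC(=O)OC[C@:5]1([N+:7](=[O:2])[O-:4])CCCC[CH2:6]1>>CC(=O)OC[C:5]1=[CH:6]CCCC1.[N:7](=[O:2])[OH:4]`: H6-O4 forms, while H6-C6 and C5-N7 break. As drawn, from left to right, this step is a five-centre loss of nitrous acid from a nitroalkane.

Now look at the reactant with me. It has a six-membered carbon ring. C5 is a ring atom with two substituents: the nitro group, attached through N7, and a methylene arm that ends in the ester group. C6 is the ring neighbour of C5, and it carries H6. O4 is an oxygen of the nitro group. The hydrogen has to travel from C6 to O4.

What else does the drawing demand of you? C6-C5 rises to a double bond in the ring. N7-O4 is drawn as a single bond, and N7-O2 as a double bond, both in the nitro group and in the nitrous acid that leaves. Two questions are open now. How far has each bond come at the saddle point? And what does it cost to get there?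

Start with the geometry. How do H6 and N7 lie to each other across C6-C5? The calculation finds an angle H6-C6-C5-N7 of 4° at the transition state. How long are the reacting bonds at that point? The optimised structure has H6-O4 at 1.30 Å and H6-C6 at 1.33 Å and C5-N7 at 2.27 Å at the transition state. For comparison, the starting structure has H6-C6 at 1.10 Å at the reactant end of the path and C5-N7 at 1.55 Å, and the finished acid has H6-O4 at 0.98 Å at the product end of the path.

Lengths alone leave you without a common scale, and bond orders give you one: bond orders are Wiberg bond orders in the IAO basis and charges are IAO charges, at B3LYP-D3(BJ)/def2-SVP. At the saddle point you find H6-O4 with a bond order of 0.39 at the transition state, H6-C6 with a bond order of 0.43 and C5-N7 with a bond order of 0.19. How far is that along the way? H6-O4 has covered 49% of the way to its product bond order, H6-C6 has covered 56% of the way to its product bond order, and C5-N7 has covered 77% of the way to its product bond order. On average the three forming and breaking bonds stand at 61% of their change in bond order, and the saddle point is late.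

And how does the path run? Along the path the bonds change in one stage, and along the path H6-C6 and H6-O4 change together. What is moving in the mode that crosses the saddle point? The structure has a single imaginary frequency of 1236i cm-1. In that mode, H6-O4 makes up 50% of the stretching of the three forming and breaking bonds in the imaginary mode, and H6-C6 makes up 50% of the stretching of the three forming and breaking bonds in the imaginary mode.

Which atoms take part in the shift of charge? H6 starts with a charge of 0.15 e on H6 at the reactant end of the path, and the saddle point gives it a charge of 0.28 e on H6 at the transition state. N7 starts with a charge of 0.54 e on N7 at the reactant end of the path, and the saddle point gives it a charge of 0.27 e on N7 at the transition state.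

Now the cost. The level is ωB97M-V/def2-TZVP//B3LYP-D3(BJ)/def2-SVP in the gas phase, the energies are given in electronic energy and a barrier is counted from the reactant at its lowest located minimum, unless something else is named. The climb comes out as a barrier of 48.2 kcal/mol at ωB97M-V/def2-TZVP//B3LYP-D3(BJ)/def2-SVP in the gas phase, in electronic energy, above the reactant at its lowest located minimum. And where does the step end, once the two products have parted? It closes with a reaction energy of 21.6 kcal/mol at ωB97M-V/def2-TZVP//B3LYP-D3(BJ)/def2-SVP in the gas phase, in electronic energy, between the separate, relaxed molecules of the two sides.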